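I start with what sits on the reacting atoms in `C[N+:1](=[CH2:2])[N-:6]C(=O)C(F)(F)F.C[C:5]#[C:7]C=O>>C[N:1]1[CH2:2][C:5](C)=[C:7](C=O)[N:6]1C(=O)C(F)(F)F`. N1 carries a methyl group and a formal plus charge. It is double-bonded to C2, a bare methylene end. N6 is bonded to N1, carries a formal minus charge and bears the trifluoroacetyl group. On the other molecule, C5 bears a methyl group and C7 bears the aldehyde group. C5 and C7 are joined by a triple bond. The two ends of the alkyne carry different groups, and so do the two ends of the three-atom unit. C2 has to meet C5. N6 has to meet C7. Two bonds form: C2-C5 and N6-C7. C2-N1 drops to a single bond. C5-C7 drops to a double bond. The product is a five-membered ring. Its members are N1, C2, C5, C7 and N6, with the methyl group still on N1 and the trifluoroacetyl group still on N6. As drawn, from left to right, this step is a 1,3-dipolar cycloaddition of an azomethine imine to an alkyne.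

Now the energy of this one step. The saddle point and the minima on both sides were optimised at B3LYP-D3(BJ)/def2-SVP. Every other level here is a single point on those geometries. Here the level is B3LYP-D3(BJ)/def2-SVP in the gas phase, energies are told in electronic energy and a barrier is measured from the separated molecules, save where something else is named. What does each other level do to the barrier? Which way does each shift go, and by how much? And how high is the barrier at each level?

I take the levels by their names. First, set against B3LYP-D3(BJ)/def2-SVP, B3LYP/6-31G(d)//B3LYP-D3(BJ)/def2-SVP raises the barrier, counted from the separated molecules, by 7.6 kcal/mol; both barriers are in electronic energy in the gas phase. Next, set against B3LYP-D3(BJ)/def2-SVP, M06-2X/6-31G(d)//B3LYP-D3(BJ)/def2-SVP raises the barrier, counted from the separated molecules, by 2.8 kcal/mol; both barriers are in electronic energy in the gas phase. To end the shifts, set against B3LYP-D3(BJ)/def2-SVP, ωB97M-V/def2-TZVP//B3LYP-D3(BJ)/def2-SVP raises the barrier, counted from the separated molecules, by 6.4 kcal/mol; both barriers are in electronic energy in the gas phase.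

Now the barriers themselves, starting from the reference. I write down a barrier that comes to 5.6 kcal/mol above the separated molecules, in electronic energy at B3LYP-D3(BJ)/def2-SVP in the gas phase. Then comes a barrier that comes to 13.2 kcal/mol above the separated molecules, in electronic energy at B3LYP/6-31G(d)//B3LYP-D3(BJ)/def2-SVP in the gas phase. Next I have a barrier that comes to 8.4 kcal/mol above the separated molecules, in electronic energy at M06-2X/6-31G(d)//B3LYP-D3(BJ)/def2-SVP in the gas phase. The list of barriers closes with a barrier that comes to 12.0 kcal/mol above the separated molecules, in electronic energy at ωB97M-V/def2-TZVP//B3LYP-D3(BJ)/def2-SVP in the gas phase.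

That leaves the two ends of the step, in the same order of levels. I start with a reaction energy that comes to -62.2 kcal/mol between the separate, relaxed molecules of the two sides, in electronic energy at B3LYP-D3(BJ)/def2-SVP in the gas phase. Then comes a reaction energy that comes to -52.8 kcal/mol between the separate, relaxed molecules of the two sides, in electronic energy at B3LYP/6-31G(d)//B3LYP-D3(BJ)/def2-SVP in the gas phase. Next I have a reaction energy that comes to -65.0 kcal/mol between the separate, relaxed molecules of the two sides, in electronic energy at M06-2X/6-31G(d)//B3LYP-D3(BJ)/def2-SVP in the gas phase. I close with a reaction energy that comes to -60.1 kcal/mol between the separate, relaxed molecules of the two sides, in electronic energy at ωB97M-V/def2-TZVP//B3LYP-D3(BJ)/def2-SVP in the gas phase.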